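On the ring of `FC(F)(F)c1ccc(-[c:9]2[n:7][n:8][cH:4][n:11][n:6]2)cc1`, C9 carries a phenyl ring that bears a trifluoromethyl group, while C4 carries a hydrogen. That ring holds four nitrogen atoms and two carbon atoms. In `[CH:10]#[C:1]OC`, C1 carries the methoxy group and C10 carries a hydrogen. The step as drawn, with its labels, is `FC(F)(F)c1ccc(-[c:9]2[n:7][n:8][cH:4][n:11][n:6]2)cc1.CO[C:1]#[CH:10]>>CO[C:1]1=[CH:10][C@@H:4]2[N:8]=[N:7][C@@:9]1(c1ccc(C(F)(F)F)cc1)[N:6]=[N:11]2`. Two bonds form, C9-C1 and C4-C10. C1-C10 drops from a triple to a double bond, and N6-N11 and N7-N8 stand as double bonds in `COC1=C[C@H]2N=N[C@]1(c1ccc(C(F)(F)F)cc1)N=N2`. As drawn, from left to right, this step is a Diels-Alder reaction of an azine with an alkyne.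

So far only the drawing has been used, and the drawing can be trusted. The rest is a forecaster's reasoning, and it has yet to be tested. The forecaster reasoned that no bond breaks in this step, so it should be one event over one transition state. The forecaster argued that the methoxy group would push electron density onto C10 and make it the nucleophilic end. C4 should be the more electrophilic ring carbon, since it would carry only hydrogen while the aryl ring on C9 would take up some of the electron demand. The forecaster concluded that C4-C10 should change before C9-C1. The forecaster reasoned that an electron-rich alkyne and an electron-poor ring would pair well in a strongly exothermic step, so the transition state should come early. The forecaster guessed a value for the barrier as well.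

Now for the test. Throughout, energies are given in electronic energy at B3LYP-D3(BJ)/def2-SVP in the gas phase and a barrier is counted from the complex of the two partners, unless something else is named. Bond orders are Wiberg bond orders in the IAO basis.

How far apart are C9 and C1, and C4 and C10, at the first point worth checking? Once 2% of the stretch of the path in which the bonds change lies behind, the electronic energy at B3LYP-D3(BJ)/def2-SVP in the gas phase has come to 8.8 kcal/mol above the complex of the two partners; C9-C1 measures 2.87 Å (bond order 0.03), C4-C10 measures 2.45 Å (0.09).

Where does the transition state lie? The transition state lies at 33% of the stretch of the path in which the bonds change.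

How high is the climb to it? The calculation gives a barrier of 22.0 kcal/mol above the complex of the two partners, in electronic energy at ωB97M-V/def2-TZVP//B3LYP-D3(BJ)/def2-SVP in the gas phase. Beside it stands a barrier of 18.3 kcal/mol above the complex of the two partners, in electronic energy at B3LYP-D3(BJ)/def2-SVP in the gas phase. The blind forecast of 18.0 kcal/mol for the barrier in electronic energy above the complex of the two partners at B3LYP-D3(BJ)/def2-SVP in the gas phase lies 0.3 kcal/mol under the calculated value and counts as a hit. On the place of the transition state, the blind forecast that the transition state would be early holds: early or late is judged here by the bond orders: on average the two forming bonds have come 29% of their way at the transition state (early under 40%, late over 60%), which makes it early; the place on the way, in per cent of the stretch, is a second measure.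

Do C4-C10 and C9-C1 change together, or one after the other? C4-C10 reaches half of its change at 36% of the stretch of the path in which the bonds change, while C9-C1 reaches half of its change at 69% of that stretch. The blind forecast that C4-C10 would change before C9-C1 along the path holds: along the path C4-C10 changes before C9-C1.

And past the saddle, what do C9-C1 and C4-C10 show? Once 49% of the stretch of the path in which the bonds change lies behind, the electronic energy at B3LYP-D3(BJ)/def2-SVP in the gas phase has come to 13.8 kcal/mol above the complex of the two partners; C9-C1 measures 2.45 Å (bond order 0.26), C4-C10 measures 1.71 Å (0.75). At 49% of that stretch the path is not yet at its end: the energy there lies 45.9 kcal/mol above the minimum at the product end of the path. The calculation gives a reaction energy that comes to -32.1 kcal/mol between the minima at the two ends of the path, in electronic energy at B3LYP-D3(BJ)/def2-SVP in the gas phase.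

How many stages does the whole path have? The blind forecast that the path would run in one stage holds: the path has a single stage.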